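`C/[CH:6]=[CH:3]/[CH:9]=[CH2:4].N#C[C:2]#[C:8]C#N`

Which bonds change, and between which atoms, when the diene and the alkyne of this step combine, and what barrier does the step have?

A methyl group sits on C6, one end of the diene, and a cyano group sits on each of C2 and C8, the two carbons of the triple bond: `C/[CH:6]=[CH:3]/[CH:9]=[CH2:4].N#C[C:2]#[C:8]C#N>>C[C@H:6]1[CH:3]=[CH:9][CH2:4][C:2](C#N)=[C:8]1C#N`. The step drawn here, read from left to right, is a Diels-Alder reaction with an alkyne as the dienophile.

The diene `[CH2:4]=[CH:9]/[CH:3]=[CH:6]/C` is a chain of four carbons in the order C6, C3, C9, C4, with double bonds at C3-C6 and C4-C9 and a single bond at C9-C3 between them. Its two ends differ as drawn: C4 is a methylene end with two hydrogens, and C6 bears one hydrogen and the methyl group. C3 and C9, the inner carbons, each bear one hydrogen. The alkyne `N#C[C:2]#[C:8]C#N` has the triple bond C2-C8 at its centre, and each of these two carbons bears a cyano group and nothing else, so the molecule reads the same from either end.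

Two bonds form, each between an end of the diene and a carbon of the alkyne: C4-C2 joins the methylene end to C2, and C6-C8 joins the methyl-bearing end to C8. At the saddle point the reacting atoms C6, C3, C9, C4, C2 and C8 form a ring of six atoms. Four further bonds change. C9-C3 rises to a double bond. C4-C9 drops to a single bond, and so does C3-C6. C2-C8 drops to a double bond.

The product `C[C@H:6]1[CH:3]=[CH:9][CH2:4][C:2](C#N)=[C:8]1C#N` holds a new ring of six carbons. In it C4 is a methylene group, C2 and C8 each still bear a cyano group, and C6 bears one hydrogen and the methyl group and is drawn as a stereocentre.

B3LYP-D3(BJ)/def2-SVP, gas phase, for energies, geometries and harmonic frequencies alike; in this class two molecules meet at the saddle point, and both barriers count from the separated molecules. Vibrations keep half a quantum each even at absolute zero: the zero-point energy; its change on the way to the saddle point goes into the barrier. 8.7 kcal/mol in electronic energy, 10.0 kcal/mol with zero-point energy: a correction of +1.3 kcal/mol. Over 78 counted reactions of the class: a median of +1.0 kcal/mol, +0.6 kcal/mol to +1.2 kcal/mol for four in five. Among these reactions a correction of +1.0 kcal/mol brought the electronic barrier to the one with zero-point energy, within a margin of 0.4 kcal/mol, in at least four cases in five. For this reaction the sum is 9.7 kcal/mol, the computed barrier 10.0 kcal/mol: a gap of 0.3 kcal/mol, inside the margin.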